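In `O=[S:8]1(=O)[CH2:3][CH:7]=[CH:9][CH:4]=[C:5](C2CC2)[CH2:10]1` the ring has seven members, six carbons and one sulfur. The sulfur S8 carries two oxygens and sits between two methylene carbons, C3 and C10. C3 is joined to C7, which bears one hydrogen and is doubly bonded to C9. C10 is joined to C5, which bears the cyclopropyl group and no hydrogen and is doubly bonded to C4. A single bond between C9 and C4 links the two ring double bonds. The reaction as drawn is `O=[S:8]1(=O)[CH2:3][CH:7]=[CH:9][CH:4]=[C:5](C2CC2)[CH2:10]1>>O=[S:8]=O.C1CC1[C:5](/[CH:4]=[CH:9]\[CH:7]=[CH2:3])=[CH2:10]`. As drawn, from left to right, this step is a cheletropic loss of sulfur dioxide from a 2,7-dihydrothiepine 1,1-dioxide to a hexa-1,3,5-triene whose middle double bond is cis along the chain. Both carbon-sulfur bonds, C3-S8 and C10-S8, break, and S8 leaves with its two oxygens as sulfur dioxide. C3-C7 rises to a double bond, C9-C4 rises to a double bond and C5-C10 rises to a double bond. C7-C9 drops to a single bond and C4-C5 drops to a single bond. In the triene, C3 and C10 are methylene ends, and C5 bears the cyclopropyl group beside its new double bond to C10. The geometries come from B3LYP-D3(BJ)/def2-SVP; the barriers, electronic energies in the gas phase, count from the reactant at its lowest located minimum. 20.8 kcal/mol at B3LYP-D3(BJ)/def2-SVP, 25.6 kcal/mol at B3LYP-D3(BJ)/def2-TZVP: this step's barrier moves by +4.8 kcal/mol between the two. Its class, 109 steps computed alike, has a median of +4.9 kcal/mol for that change, with eight of ten from +4.3 kcal/mol to +5.3 kcal/mol: this step lies inside that span. For a next step computed alike expect the barrier at B3LYP-D3(BJ)/def2-TZVP within 0.6 kcal/mol of its barrier at B3LYP-D3(BJ)/def2-SVP plus the class's median: it held in eight of ten or more of these steps. If nothing is added, this step's barrier at B3LYP-D3(BJ)/def2-SVP is 4.8 kcal/mol off the one at B3LYP-D3(BJ)/def2-TZVP; the sum with the median, 25.7 kcal/mol, is 0.1 kcal/mol off, within the allowance. This step is one of the 109 steps counted. This step's barrier is better taken from ωB97M-V/def2-TZVP, which on the same geometries gives 37.5 kcal/mol.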